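`O=[C:2]=[CH:3]Br.c1csc([CH:8]=[O:6])c1>>O=[C:2]1[C@H:3](Br)[C@@H:8](c2cccs2)[O:6]1`

`O=[C:2]=[CH:3]Br.Fc1ccc([CH:8]=[O:6])cc1>>O=[C:2]1[C@H:3](Br)[C@@H:8](c2ccc(F)cc2)[O:6]1`

One class holds both reactions shown: taken from left to right as drawn, either one is a [2+2] cycloaddition of a ketene with a carbonyl compound to a beta-lactone.

Both reactions have the same bromoketene on the left-hand side, with C2 as its central carbon and C3 as the carbon carrying bromine. Its partner on that side is an aldehyde with carbonyl carbon C8 and carbonyl oxygen O6: in the 2-thienyl member, the aldehyde carries the 2-thienyl group on C8, and in the 4-fluorophenyl member, the 4-fluorophenyl group. The right-hand side of each reaction is a single molecule, built on a four-membered ring of C2, C3, C8 and O6, with a carbonyl oxygen on C2 and bromine on C3. Two bonds are new on that side: C3-C8 forms and C2-O6 forms. C3-C2 drops to a single bond, and C8-O6 drops to a single bond. No bond is drawn as breaking. The one group that is changed stands directly on C8, an atom whose bonds change, on both sides of the reaction. In the 2-thienyl member, C8 is joined to the ring carbon next to sulfur. In the 4-fluorophenyl member, the fluorine stands further off, para to the ring carbon joined to C8.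

Reaction energies are ranked with their signs, the more negative being the lower, and not ranked at 1.0 kcal/mol or less apart; right-hand side less left-hand side, taken between the separate, relaxed molecules of the two sides: that is either member's reaction energy; the four reaction energies are electronic energies, computed at B3LYP-D3(BJ)/def2-SVP; the four numbers rest on the structures optimised in the gas phase.

The 2-thienyl member's reaction energy in the gas phase amounts to -30.0 kcal/mol, the 4-fluorophenyl member's to -30.9 kcal/mol; the two differ by 0.9 kcal/mol: too close to call.

The 2-thienyl member has a reaction energy of -30.0 kcal/mol in a conductor-like polarizable continuum model of acetonitrile, the 4-fluorophenyl member one of -31.1 kcal/mol; the difference comes to 1.1 kcal/mol, and the lower value belongs to the 4-fluorophenyl member.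

The 4-fluorophenyl member's reaction energy less the 2-thienyl member's equals the energy of an exchange on paper, in which the 4-fluorophenyl member's reaction runs forwards and the 2-thienyl member's backwards.

The step from the gas phase to the conductor-like model of acetonitrile changes the reaction energy of the 2-thienyl member by 0.0 kcal/mol and that of the 4-fluorophenyl member by -0.2 kcal/mol; the difference reads -0.9 kcal/mol in the gas phase and -1.1 kcal/mol in the conductor-like model of acetonitrile and so changes by 0.2 kcal/mol.

From 357 reactions of this class 461 pairs were formed and counted: one reaction energy shifts by 0.5 kcal/mol and a pair's difference by 0.3 kcal/mol (median sizes); in eight pairs out of ten the difference changes by 0.8 kcal/mol at most; for the 393 pairs that can be ranked in the gas phase, the ranking in the conductor-like model of acetonitrile is the same in 383, reversed in none and too close to call in 10; the pairs counted for the class include this pair.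

Looking ahead to the next pair of this class, no correction is applied: the difference in the gas phase is taken over in the conductor-like model of acetonitrile, and eight times out of ten that misses by 0.8 kcal/mol or less; in 383 of the 393 ranked pairs the lower member stays the same; one reaction energy alone shifts by 0.5 kcal/mol in the median, more than the 0.3 kcal/mol of a difference but short of double; the 0.8 kcal/mol reflects how the differences scatter, not how accurate the continuum model is.

This pair's own difference changes by 0.2 kcal/mol between the two settings, within the rule's 0.8 kcal/mol; and a ranking is possible in the conductor-like model of acetonitrile (the 4-fluorophenyl member lower) but not in the gas phase.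

How often such an estimate holds was counted on some computed cases of the class; for further cases it may hold less often.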